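In `CC(=O)/[CH:7]=[N+:9](\C)[CH2-:3]` an acetyl group sits on C7, a methyl group sits on N9 between the two carbon ends, and C3 is a methylene end with the formal negative charge. In `CC(=O)O[CH:5]=[CH2:2]` an acetoxy group sits on C5 through its oxygen, and C2 is a methylene end. The reaction as drawn is `CC(=O)/[CH:7]=[N+:9](\C)[CH2-:3].CC(=O)O[CH:5]=[CH2:2]>>CC(=O)O[C@H:5]1[CH2:3][N:9](C)[C@@H:7](C(C)=O)[CH2:2]1`. As drawn, from left to right, this step is a 1,3-dipolar cycloaddition of an azomethine ylide to an alkene. Two bonds form, C7-C2 and C3-C5, and C2-C5 and C7-N9 each drop to a single bond. The drawn product holds a five-membered ring. The transition state discussed is endo, with the carbonyl of the acetyl group on C7 s-cis to the C7-N9 double bond.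

How high is the climb to that saddle point? And which number does "the barrier" stand for, when one saddle point can be quoted in several kinds of energy and from more than one zero?

For what follows, unless the sentence names something else, read every energy as electronic energy at ωB97M-V/def2-TZVP on geometries from B3LYP-D3(BJ)/def2-SVP in the gas phase and every barrier as measured from the separated molecules. On this convention the calculation gives a 3.5 kcal/mol barrier at ωB97M-V/def2-TZVP//B3LYP-D3(BJ)/def2-SVP in the gas phase, in electronic energy, above the separated molecules. Zero-point energy is the next kind along the ladder, with a 4.9 kcal/mol barrier at ωB97M-V/def2-TZVP//B3LYP-D3(BJ)/def2-SVP in the gas phase, in electronic energy with zero-point energy, above the separated molecules. The enthalpy of activation is the enthalpy difference between the transition state and the starting molecules at a given temperature and pressure, which includes the zero-point and thermal terms. In that kind of energy the step has a 4.3 kcal/mol barrier at ωB97M-V/def2-TZVP//B3LYP-D3(BJ)/def2-SVP in the gas phase, in enthalpy, above the separated molecules. At B3LYP-D3(BJ)/def2-SVP in the gas phase, enthalpy in place of electronic energy moves the barrier, counted from the separated molecules, by 0.8 kcal/mol: the two values count as about the same. Free energy comes next, with a 17.6 kcal/mol barrier at ωB97M-V/def2-TZVP//B3LYP-D3(BJ)/def2-SVP in the gas phase, in free energy (harmonic, 1 atm), above the separated molecules. At B3LYP-D3(BJ)/def2-SVP in the gas phase, free energy (harmonic, 1 atm) in place of electronic energy raises the barrier, counted from the separated molecules, by 14.1 kcal/mol. The treatment of the low modes enters after that, with an 18.7 kcal/mol barrier at ωB97M-V/def2-TZVP//B3LYP-D3(BJ)/def2-SVP in the gas phase, in free energy (low modes after Grimme, 1 atm), above the separated molecules. The standard state enters last, and the two treatments appear as a 15.7 kcal/mol barrier at ωB97M-V/def2-TZVP//B3LYP-D3(BJ)/def2-SVP in the gas phase, in free energy (harmonic, 1 M), above the separated molecules and a 16.8 kcal/mol barrier at ωB97M-V/def2-TZVP//B3LYP-D3(BJ)/def2-SVP in the gas phase, in free energy (low modes after Grimme, 1 M), above the separated molecules.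

All of these count from the separated molecules. From where else can the count begin? The two partners also form a complex, the minimum at the reactant end of the path. The step then has a 9.3 kcal/mol barrier at ωB97M-V/def2-TZVP//B3LYP-D3(BJ)/def2-SVP in the gas phase, in electronic energy, above the complex of the two partners. The free-energy counterpart is a 12.4 kcal/mol barrier at ωB97M-V/def2-TZVP//B3LYP-D3(BJ)/def2-SVP in the gas phase, in free energy (harmonic, 1 atm), above the complex of the two partners.

How far apart do the two zeros lie at the level of the geometries? Counted from the complex of the two partners the barrier in electronic energy at B3LYP-D3(BJ)/def2-SVP in the gas phase is 7.4 kcal/mol higher than counted from the separated molecules. The depth of the complex is no sharp number here: in a double-zeta basis close partners borrow each other's basis functions, and that lowers both the complex and the transition state by a few kcal/mol against the separated molecules.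

Where does the step lead? The path has a reaction energy of -43.1 kcal/mol at B3LYP-D3(BJ)/def2-SVP in the gas phase, in electronic energy, between the minima at the two ends of the path. It has a reaction energy of -53.2 kcal/mol at ωB97M-V/def2-TZVP//B3LYP-D3(BJ)/def2-SVP in the gas phase, in electronic energy, between the minima at the two ends of the path.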